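How much does it cost a radical carbon on an aromatic ring to bond to the terminal carbon of its own allyl group? The step as drawn is `c1cc2c(=O)c(coc2cc1)Cc1c[c:2]c(OC[CH:3]=[CH2:5])c(c1)O>>O1c2c(O)cc(Cc3coc4c(c3=O)cccc4)c[c:2]2[CH2:5][CH:3]C1`. What happens here is an attack of an aryl radical on an allyl group that closes a six-membered ring. Read the reactant closely. C2 is the ring carbon with the unpaired electron, and its neighbour in the ring holds the ether oxygen of the allyl group. The next ring carbon bears a hydroxyl group, and a methylene group elsewhere on the ring carries the fused oxygen heterocycle. The allyl chain runs from that oxygen through a methylene carbon to C3 and on to the terminal C5, with a double bond between C3 and C5.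

What must change? C5-C2 forms. C5-C3 falls to a single bond. No bond breaks as drawn, and in the product the unpaired electron sits on C3.

What length does C5-C3 have in the reactant? The computed structure shows a C5-C3 separation of 1.32 Å in the path's first minimum. And at the transition state, how close have the two carbons come, and has the double bond stretched? The saddle point shows C5-C2 of length 2.32 Å at the saddle, with C5-C3 at 1.34 Å in the transition structure. What do these bonds measure once the ring is closed? The product has C5-C2 at 1.51 Å in the path's last minimum and C5-C3 measuring 1.48 Å at the path's product end.

The opening question calls for an energy. For the energies, counting starts at the minimum on the reactant side, with gas-phase free energy (low modes after Grimme, at 298 K and 1 atm). Structures and energies were produced by a neural network potential, OrbMol v2. How high, then, is the climb for the closure? The computation returns a barrier of 8.1 kcal/mol. And where does the step finish? It comes out with a reaction energy of -37.0 kcal/mol, between the two end minima. One starting conformer underlies the barrier. The potential was fitted to ωB97M-V in def2-TZVPD.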